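`C[C:8]([CH3:2])=[C:1](C)[C:5](c1ccc([N+](=O)[O-])cc1)=[O:6]`

Notes for later. Reactant end of the path: the ketone has C5 as its carbonyl carbon, double-bonded to O6 and carrying a benzene ring with a nitro group para to C5. The other neighbour of C5 is C1, which bears a methyl group and is double-bonded to C8. C8 carries two methyl groups, and one of them is the carbon C2 with its hydrogen H2. That gives a chain of atoms to walk along: H2, C2, C8, C1, C5, O6. The reaction as drawn:

`C[C:8]([CH3:2])=[C:1](C)[C:5](c1ccc([N+](=O)[O-])cc1)=[O:6]>>C[C:8](=[CH2:2])/[C:1](C)=[C:5](/c1ccc([N+](=O)[O-])cc1)[OH:6]`

Reading the two sides against each other: H2 leaves C2 and sits on O6 on the right. So H2-C2 breaks and H2-O6 forms. H2 is the one atom that changes partners, and the heavy atoms keep their neighbours. The drawing of the chain changes all the same: C2-C8 rises to a double bond, C1-C5 rises to a double bond, C8-C1 drops to a single bond, and C5-O6 drops to a single bond. On the right, C8 carries the methylene end C2 and a methyl group, C1 keeps its methyl group, and O6 is a hydroxyl oxygen on C5. The ring with its nitro group is drawn alike on both sides. The step drawn here, read from left to right, is a [1,5] sigmatropic shift of hydrogen from a methyl group, cis to the carbonyl group, to the oxygen of an enone or enal, giving a dienol.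

Conventions for these notes: unless the sentence names something else, read every energy as electronic energy at B3LYP-D3(BJ)/def2-SVP in the gas phase and every barrier as measured from the minimum at the reactant end of the path. Also, by bond order is meant the Wiberg bond order in the IAO basis.

Take H2 and its two partners, O6 and C2. Once 7% of the stretch of the path in which the bonds change lies behind, the electronic energy at B3LYP-D3(BJ)/def2-SVP in the gas phase has come to 11.6 kcal/mol above the minimum at the reactant end of the path; H2-O6 measures 1.81 Å (bond order 0.05), H2-C2 measures 1.10 Å (0.87). The path runs in one stage.

Where does the transition state lie? 45% of the stretch of the path in which the bonds change lies before the transition state. How high is it? The calculation gives a barrier that comes to 27.3 kcal/mol above the minimum at the reactant end of the path, in electronic energy at B3LYP-D3(BJ)/def2-SVP in the gas phase, alongside a barrier that comes to 31.4 kcal/mol above the minimum at the reactant end of the path, in electronic energy at ωB97M-V/def2-TZVP//B3LYP-D3(BJ)/def2-SVP in the gas phase. How far have the bond changes come at that saddle point? Judged by how far the bond changes have come at the transition state, 52% on average (under 40% early, over 60% late), the transition state is central; the per cent of the stretch says where it lies on the way, which is another measure.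

Back to H2-O6 and H2-C2. Once 48% of the stretch of the path in which the bonds change lies behind, the electronic energy at B3LYP-D3(BJ)/def2-SVP in the gas phase has come to 27.0 kcal/mol above the minimum at the reactant end of the path; H2-O6 measures 1.20 Å (bond order 0.47), H2-C2 measures 1.41 Å (0.38).

From the point at 48% of that stretch the energy has 17.0 kcal/mol yet to fall to the minimum at the product end of the path. The step comes with a reaction energy of 10.0 kcal/mol between the minima at the two ends of the path, in electronic energy at B3LYP-D3(BJ)/def2-SVP in the gas phase.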